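In `Cc1cccc[c:6]1[O:9][C:2](C)=[S:4]>>Cc1cccc[c:6]1[S:4][C:2](C)=[O:9]`, the ring carbon C6 carries O9 on the left and S4 on the right, and the ring atom next to C6 bears a methyl group. On the left, O9 is also joined to C2, which holds a second methyl group and a double bond to S4. On the right, that double bond runs from C2 to O9.

As drawn, from left to right, this step is a 1,3 shift of an aryl group from oxygen to sulfur in O-aryl thiono compounds.

Which bonds have to change? C6-S4 forms and C6-O9 breaks. O9-C2 rises to a double bond and C2-S4 drops to a single bond. The drawing leaves open how far these bonds have changed when C6 stands between O9 and S4, and what that costs.

How long are the two bonds at the saddle point? The two ends of the path supply the yardsticks: a C6-O9 distance of 1.40 Å at the reactant end of the path and a C6-S4 distance of 1.79 Å at the product end of the path. Between them, the optimised structure has lengths of 2.33 Å for C6-S4 and 1.90 Å for C6-O9 at the transition state.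

How far has each bond come there? The charges are IAO charges and the bond orders are of Wiberg's kind, in the IAO basis, at B3LYP-D3(BJ)/def2-SVP. The calculation finds a C6-S4 bond order of 0.52 at the transition state and a C6-O9 bond order of 0.41. C6-S4 has made 51% of its change in bond order, and C6-O9 has made 57% of its change in bond order. On average the two forming and breaking bonds stand at 54% of their change in bond order, and the saddle point is central.

What of the two bonds at C2? The same structure has an O9-C2 bond order of 1.50 at the transition state and a C2-S4 bond order of 1.37.

Which of the two atoms on either side of C6 gains electrons on the way to the saddle point? Oxygen appears as O9 with a charge of -0.28 e at the reactant end of the path and O9 with a charge of -0.36 e at the transition state. Sulfur appears as S4 with a charge of -0.15 e at the reactant end of the path and S4 with a charge of -0.07 e at the transition state. The migrating ring carbon itself is C6 with a charge of 0.18 e at the reactant end of the path and C6 with a charge of 0.15 e at the transition state.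

Does anything interrupt the way between the two structures? The path runs in one stage.

How high is the pass? Unless something else is named, an energy here is an electronic energy at ωB97M-V/def2-TZVP on geometries from B3LYP-D3(BJ)/def2-SVP in the gas phase and a barrier is counted from the minimum at the reactant end of the path. The climb comes out as a 44.3 kcal/mol barrier in electronic energy above the minimum at the reactant end of the path at ωB97M-V/def2-TZVP//B3LYP-D3(BJ)/def2-SVP in the gas phase.

And where does the step end? The calculation closes it with a reaction energy that comes to -11.5 kcal/mol in electronic energy between the minima at the two ends of the path at ωB97M-V/def2-TZVP//B3LYP-D3(BJ)/def2-SVP in the gas phase.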